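The bonds at stake in `O=[N+]([O-])[C@H:5]1[CH2:9][C:1](c2ccccc2)=[N:4]1>>O=[N+]([O-])/[CH:5]=[N:4]\[C:1](c1ccccc1)=[CH2:9]` are four: C9-C5 breaks, C9-C1 rises to a double bond, N4-C5 rises to a double bond, and C1-N4 drops to a single bond. No pair of atoms that starts unbonded ends up bonded, so this is a ring opening and nothing else.

The reactant is a four-membered ring of three carbons and one nitrogen. Going round it one meets C1, N4, C5 and C9, and C9 is bonded back to C1. C1 carries the phenyl group, C5 carries the nitro group and one hydrogen, and C9 is a methylene carbon. The one double bond of the ring is C1-N4. C5 is the stereocentre of the reactant, with four different neighbours: the nitro nitrogen, its hydrogen, C9 and N4.

The product is an open chain running C9, C1, N4, C5, with a double bond at each end, C9-C1 and N4-C5, joined through the single bond C1-N4. C9 is a terminal methylene carbon there, and C1 still carries the phenyl group. C5 has three neighbours in the product and is no stereocentre. As drawn, the nitro group and C1 stand cis across N4-C5. No hydrogen changes place, and the nitro group, with its formal charges on nitrogen and oxygen, is the same group on both sides of the arrow. The ring has four links and one double bond; the chain has three links and two double bonds, so the count of bonds among the four labelled atoms stays at five.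

The drawings fix the connectivity at both ends of the step and carry no energy. How high is the path between them?

Each number in a solvent rests on single points at the gas-phase geometries, in electronic energy at B3LYP-D3(BJ)/def2-SVP, and is set against the gas phase; the barrier is counted from the minimum at the reactant end of the path; up to 0.5 kcal/mol counts as about the same. The calculation finds a barrier of 35.1 kcal/mol in the gas phase. Acetonitrile raises the barrier by 0.9 kcal/mol in the conductor-like model and raises it by 1.4 kcal/mol in SMD. Toluene raises the barrier by 0.5 kcal/mol in the conductor-like model and raises it by 0.8 kcal/mol in SMD: the first counts as about the same as in the gas phase. Acetonitrile and toluene leave the barrier about where the other does, 0.4 kcal/mol apart, both in the conductor-like model. Charges are IAO charges. The labelled atoms are C1, the carbon bearing the phenyl group, N4, the nitrogen, C5, the carbon bearing the nitro group, and C9, the methylene carbon, and the bonds that change at them are C9-C5, C9-C1, N4-C5 and C1-N4. The labelled atoms bear about as much charge, whatever its sign, at the transition state as at the reactant end of the path. Take 100 steps computed alike whose labelled atoms bear about as much charge, signs aside, at the transition state: acetonitrile in the conductor-like model lowers the barrier in 48 of them, leaves it about the same in 35 and raises it in 17; this step is among the 17 with the higher barrier; in SMD acetonitrile raises this step's barrier.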